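I take the step as drawn: `c1(F)c(Br)[c:2](cc(-c2c3c(ncnc3N)n(n2)[C@H]2CCc3ccccc32)c1)[O-:6].[CH2:1]([Br:7])C=C>>c1(nn([C@@H]2c3c(cccc3)CC2)c2c1c(N)ncn2)-c1c[c:2]([O:6][CH2:1]C=C)c(Br)c(c1)F.[Br-:7]`. O6-C1 has to form. C1-Br7 has to break. I count two bonds, one made and one lost. What happens here is an SN2 attack on an alkyl halide by an aryloxide.

Now the neighbours of the reacting atoms. O6 carries the negative charge and sits on the ring carbon C2. Beside C2 the ring bears a bromine atom. The next ring carbon along bears fluorine. A fused bicyclic ring system with an amino group is attached at the ring carbon meta to C2. C1 is a methylene group, and it carries Br7, two hydrogens and a vinyl group. On the right, Br7 stands alone as bromide.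

What do I need to know? How long are the two reacting bonds at the saddle point? How far has each one changed? Which partner gives electrons? How high is the barrier?

I want the lengths on either side for scale. The allyl bromide has C1-Br7 measuring 1.98 Å at the path's start, and the product has O6-C1 measuring 1.43 Å at the end of the path. The optimised saddle point shows lengths of 2.02 Å for O6-C1 and 2.53 Å for C1-Br7 at the saddle. What angle do the three atoms make? The computation finds an angle O6-C1-Br7 of 165° in the transition structure.

Now the bond orders, and I need one convention for them: GFN2-xTB yielded the Wiberg bond orders and the charges. The two reacting bonds carry a bond order of 0.32 for O6-C1 at the saddle point and a bond order of 0.44 for C1-Br7. What about C2-O6, drawn single on both sides? I read a bond order of 1.34 for C2-O6.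

Which way does the charge go? The substrate has given up charge at the saddle point, and the allyl bromide has taken up charge at the saddle point.

Now the energy. The neural network potential OrbMol v2 produced the energies and coordinates. For the height, energies are gas-phase electronic energy, counted from the complex of the two partners, where nothing else is named. How much does the step cost? It comes out with a barrier of 17.1 kcal/mol. The barrier comes from one starting conformer. The potential approximates ωB97M-V in def2-TZVPD.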